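Student: What exactly is meant by the barrier of this step, and is there one single number for it?

Tutor: Let us start from the drawing, `Fc1c(F)c(F)c([N:2]=[N+:8]=[N-:4])c(F)c1F.C[C:7]#[C:1]Br>>C[c:7]1[n:2](-c2c(F)c(F)c(F)c(F)c2F)[n:8][n:4][c:1]1Br`. On the left, N2 is the azide nitrogen that carries the aromatic ring with its five fluorine atoms, N8 is the middle nitrogen and N4 is the terminal one. In the alkyne, C7 carries the methyl group and C1 carries the bromine. Two new bonds form, N2-C7 and N4-C1. The product contains a five-membered ring.

The step drawn here, read from left to right, is a 1,3-dipolar cycloaddition of an azide to an alkyne.

That leaves three questions open. How high is the saddle point between the two ends of the path? From which starting point is that height counted? And how far does the number move when the same structures are taken to another level of theory?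

Let us fix a convention. The level is ωB97M-V/def2-TZVP//B3LYP-D3(BJ)/def2-SVP in the gas phase and the energies are given in electronic energy, unless something else is named; a barrier is counted from the separated molecules. The step then faces a 19.5 kcal/mol barrier in electronic energy above the separated molecules at ωB97M-V/def2-TZVP//B3LYP-D3(BJ)/def2-SVP in the gas phase.

Now look at the starting point. The two partners also form a complex, the minimum at the reactant end of the path, and that minimum is a zero of its own. The same saddle point then carries a 25.7 kcal/mol barrier in electronic energy above the complex of the two partners at ωB97M-V/def2-TZVP//B3LYP-D3(BJ)/def2-SVP in the gas phase. How far apart do the two zeros lie at the level that produced the structures? Counted from the complex of the two partners the barrier in electronic energy at B3LYP-D3(BJ)/def2-SVP in the gas phase is 8.1 kcal/mol higher than counted from the separated molecules. The depth of the complex is no sharp number here: in a double-zeta basis close partners borrow each other's basis functions, and that lowers both the complex and the transition state by a few kcal/mol against the separated molecules.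

Let us turn to the level of theory, which is the second thing you can vary on this sheet of paper in front of you. What does each method give for one and the same set of geometries? Keeping the structures of the saddle point and of the minima on both sides as B3LYP-D3(BJ)/def2-SVP gave them, the barrier in electronic energy above the separated molecules in the gas phase is 14.1 kcal/mol at B3LYP-D3(BJ)/def2-SVP, 12.0 kcal/mol at B3LYP-D3(BJ)/6-31G(d), 17.2 kcal/mol at B3LYP-D3(BJ)/def2-TZVP, 23.1 kcal/mol at M06-2X/def2-TZVP and 19.5 kcal/mol at ωB97M-V/def2-TZVP.

Each of these can also be read as a shift, one at a time. Set against B3LYP-D3(BJ)/def2-SVP, B3LYP-D3(BJ)/6-31G(d)//B3LYP-D3(BJ)/def2-SVP lowers the barrier, counted from the separated molecules, by 2.1 kcal/mol, both in electronic energy in the gas phase. Next, set against B3LYP-D3(BJ)/def2-SVP, B3LYP-D3(BJ)/def2-TZVP//B3LYP-D3(BJ)/def2-SVP raises the barrier, counted from the separated molecules, by 3.1 kcal/mol, both in electronic energy in the gas phase. Finally, set against B3LYP-D3(BJ)/def2-SVP, M06-2X/def2-TZVP//B3LYP-D3(BJ)/def2-SVP raises the barrier, counted from the separated molecules, by 9.0 kcal/mol, both in electronic energy in the gas phase.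

So where does the step lead, once the ring has closed? The step shows a reaction energy in electronic energy between the minima at the two ends of the path at B3LYP-D3(BJ)/def2-SVP in the gas phase that comes to -64.0 kcal/mol. The path closes with a reaction energy in electronic energy between the minima at the two ends of the path at ωB97M-V/def2-TZVP//B3LYP-D3(BJ)/def2-SVP in the gas phase that comes to -68.1 kcal/mol.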